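`Br[C:3]#[N+:2][O-:4].C[C:7](C)=[CH:5]c1cccc(F)c1`

Two bonds have to be made here, C3-C5 and O4-C7, and the whole step on our board reads `Br[C:3]#[N+:2][O-:4].C[C:7](C)=[CH:5]c1cccc(F)c1>>C[C:7]1(C)[O:4][N:2]=[C:3](Br)[C@@H:5]1c1cccc(F)c1`. The drawing marks no bond as broken outright. C5-C7 drops to a single bond, and C3-N2 is drawn triple on the left and double on the right. Let us read the left side slowly. C3 carries the bromine, N2 the formal positive charge and O4 the formal negative charge. In the other molecule, C7 carries two methyl groups, and C5 carries a hydrogen and the fluorophenyl ring. On the right, C3 is bonded to C5 and O4 to C7, so the drawing has a ring of five atoms: O4, N2, C3, C5 and C7.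

The step drawn here, read from left to right, is a 1,3-dipolar cycloaddition of a nitrile oxide to an alkene.

At the saddle point the reacting atoms form a ring of five atoms. The saddle point and the minima on both sides are optimised at B3LYP-D3(BJ)/def2-SVP, and each further level on our list is a single point on those structures. What is open? How high is the barrier at the geometry's own level, what does each other level give for the barrier and the reaction energy, and how far does each barrier stand from that first number?

Here the level is B3LYP-D3(BJ)/def2-SVP in the gas phase, energies are told in electronic energy and a barrier is measured from the separated molecules, save where something else is named. We start with the calculation's a barrier that comes to 4.5 kcal/mol above the separated molecules, in electronic energy at B3LYP-D3(BJ)/def2-SVP in the gas phase. For the whole step we write down a reaction energy of -51.9 kcal/mol between the separate, relaxed molecules of the two sides, in electronic energy at B3LYP-D3(BJ)/def2-SVP in the gas phase.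

Now the single points, one column per level. The opening column holds a barrier that comes to 11.7 kcal/mol above the separated molecules, in electronic energy at B3LYP/6-31G(d)//B3LYP-D3(BJ)/def2-SVP in the gas phase. Beside it we write a reaction energy of -47.9 kcal/mol between the separate, relaxed molecules of the two sides, in electronic energy at B3LYP/6-31G(d)//B3LYP-D3(BJ)/def2-SVP in the gas phase. Going from B3LYP-D3(BJ)/def2-SVP to B3LYP/6-31G(d)//B3LYP-D3(BJ)/def2-SVP, in electronic energy in the gas phase, raises the barrier, counted from the separated molecules, by 7.2 kcal/mol.

The next column keeps the basis set of the geometry's own level and holds a barrier that comes to 9.3 kcal/mol above the separated molecules, in electronic energy at ωB97X-D/def2-SVP//B3LYP-D3(BJ)/def2-SVP in the gas phase. Its second entry is a reaction energy of -58.2 kcal/mol between the separate, relaxed molecules of the two sides, in electronic energy at ωB97X-D/def2-SVP//B3LYP-D3(BJ)/def2-SVP in the gas phase. Going from B3LYP-D3(BJ)/def2-SVP to ωB97X-D/def2-SVP//B3LYP-D3(BJ)/def2-SVP, in electronic energy in the gas phase, raises the barrier, counted from the separated molecules, by 4.8 kcal/mol.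

The same name with the other basis set comes next, and that column opens with a barrier that comes to 12.1 kcal/mol above the separated molecules, in electronic energy at ωB97X-D/def2-TZVP//B3LYP-D3(BJ)/def2-SVP in the gas phase. Under it stands a reaction energy of -54.3 kcal/mol between the separate, relaxed molecules of the two sides, in electronic energy at ωB97X-D/def2-TZVP//B3LYP-D3(BJ)/def2-SVP in the gas phase. Going from B3LYP-D3(BJ)/def2-SVP to ωB97X-D/def2-TZVP//B3LYP-D3(BJ)/def2-SVP, in electronic energy in the gas phase, raises the barrier, counted from the separated molecules, by 7.6 kcal/mol.

One name remains on the board, and its column carries a barrier that comes to 9.4 kcal/mol above the separated molecules, in electronic energy at ωB97M-V/def2-TZVP//B3LYP-D3(BJ)/def2-SVP in the gas phase. We complete it with a reaction energy of -60.4 kcal/mol between the separate, relaxed molecules of the two sides, in electronic energy at ωB97M-V/def2-TZVP//B3LYP-D3(BJ)/def2-SVP in the gas phase. Going from B3LYP-D3(BJ)/def2-SVP to ωB97M-V/def2-TZVP//B3LYP-D3(BJ)/def2-SVP, in electronic energy in the gas phase, raises the barrier, counted from the separated molecules, by 4.9 kcal/mol.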